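`F[B-:8](F)([CH2:1][CH:3]=[CH2:6])[N+:2](CC1CC1)=[CH2:5]`

The bonds to make and break are C6-C5, which forms, and C1-B8, which breaks, in this reaction: `F[B-:8](F)([CH2:1][CH:3]=[CH2:6])[N+:2](CC1CC1)=[CH2:5]>>F[B:8](F)[N:2](CC1CC1)[CH2:5][CH2:6][CH:3]=[CH2:1]`. As drawn, from left to right, this step is a transfer of the allyl group from boron to the imine carbon within the adduct of an allylborane with an imine, over a ring of six, giving an aminoborane. On the left stands `[CH2:6]=[CH:3][CH2:1][B-:8](F)(F)[N+:2](=[CH2:5])CC1CC1`, a single molecule drawn with a negative charge on B8 and a positive charge on N2. Boron B8 carries two fluorines, the nitrogen N2 and the allyl group, attached through its methylene end C1. The other end of that allyl group is C6, a terminal methylene joined to C3 by a double bond. N2 is the imine nitrogen and bears the cyclopropylmethyl group. C5, the imine carbon, is a plain methylene with no substituent of its own. On the right stands `[CH2:1]=[CH:3][CH2:6][CH2:5][N:2](CC1CC1)[B:8](F)F`, an aminoborane drawn with no formal charges at all. The new C6-C5 bond ties the terminal methylene of the allyl group to the imine carbon, and N2-C5 drops to a single bond. C6-C3 drops to a single bond as well, while C3-C1 rises to a double bond. The alkene of the product therefore lies between C3 and C1, at the end of a four-carbon chain on nitrogen that runs through C5 and C6. C1, once attached to boron, is now the terminal methylene of that alkene. With C1-B8 gone, boron has three neighbours. The two reaction energies told here are taken between the reactant and the product, each at its lowest located minimum, as the product side's energy less the reactant side's; in this class one molecule becomes another; everything here is at B3LYP-D3(BJ)/def2-SVP in the gas phase, the geometries and harmonic frequencies too; the free energies refer to 298.15 K and to ideal gases at 1 atm each; by the entropy term is meant minus the temperature times the step's change of entropy: plus where entropy falls, minus where it rises. In electronic energy the reaction energy is -24.2 kcal/mol, in free energy -22.6 kcal/mol: this step's correction comes to +1.6 kcal/mol. This correction is made of +1.7 kcal/mol in zero-point energy and thermal enthalpy and -0.1 kcal/mol in the entropy term. Leaving the class aside and counting all 17,607 computed steps in which one molecule becomes another, none larger than 26 non-hydrogen atoms, the corrections have their median at +0.1 kcal/mol; -1.6 kcal/mol to +3.1 kcal/mol holds four in five; a step of an unknown class can go by the rule by the count of molecules: its electronic reaction energy alone, with a margin of 3.0 kcal/mol. In this one class 192 steps are counted: median correction +1.5 kcal/mol, four fifths of them between +0.5 kcal/mol and +2.6 kcal/mol; this step lies inside that range. For a further step of the class: add 1.5 kcal/mol to its electronic reaction energy to obtain the one in free energy; margin 1.1 kcal/mol, that range's farthest reach from its median, which covers at least four in five of the counted steps; the margins told here describe the correction's spread, not the reaction energy's accuracy; a class whose margin is over half of its median (1.1 kcal/mol on 1.5 kcal/mol) settles the correction's sign in four cases of five and leaves its size between +0.5 kcal/mol and +2.6 kcal/mol: the sign carries over, the amount does not. Worked on this step, the rule by the count of molecules keeps -24.2 kcal/mol; the calculation has -22.6 kcal/mol; the two lie 1.6 kcal/mol apart, inside the count's margin of 3.0 kcal/mol. With the class's median instead, -24.2 kcal/mol plus 1.5 kcal/mol makes -22.7 kcal/mol, 0.1 kcal/mol away from the computed -22.6 kcal/mol, inside the class's margin of 1.1 kcal/mol; the nearer estimate is the class's.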